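Let us put the step on the board as drawn: `c1ccccc1CCCNC(=O)/[CH:5]=[CH:4]/c1c(C)ncs1.[CH:1]1=[CH:9]C[CH:3]=[CH:7]1.FC(c1cc(C(F)(F)F)cc(c1)NC(Nc1cc(C(F)(F)F)cc(C(F)(F)F)c1)=S)(F)F>>[C@H:5]1(C(NCCCc2ccccc2)=O)[C@@H:4]([C@@H:9]2C[C@H:3]1[CH:7]=[CH:1]2)c1scnc1C.c1(cc(cc(c1)C(F)(F)F)NC(Nc1cc(C(F)(F)F)cc(C(F)(F)F)c1)=S)C(F)(F)F`

We read the substrate from its alkene. On C4 sits a thiazole ring bearing a methyl group, and on C5 sits the amide carbonyl, whose nitrogen carries a three-carbon chain ending in a phenyl ring. In the cyclopentadiene, C9 and C3 both flank the ring's methylene carbon, with C1 and C7 between them on the other side. The diaryl thiourea stands on both sides of the arrow, unchanged, each of its two nitrogens bearing a hydrogen and an aryl ring with two trifluoromethyl groups.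

As drawn, the step is a Diels-Alder reaction of an unsaturated carbonyl compound with a thiourea beside it.

What has to change? C4-C9 and C5-C3 are new bonds. C4-C5 becomes a single bond, C9-C1 and C7-C3 each drop to a single bond, and C1-C7 becomes a double bond. In the product the methylene carbon bridges C9 and C3.

That leaves the energies: how high is the barrier, and what is the reaction energy?

Behind the energies and structures stands a neural network potential, OrbMol v2. The potential approximates ωB97M-V/def2-TZVPD. Energies and geometries both include a correction from a small network trained on related steps at the potential's target DFT level.

Now we turn to the saddle point. With a thiazole ring on C4 and an amide carbonyl on C5, are C4-C9 and C5-C3 of one length at the transition state? C5-C3 in the transition structure, 2.25 Å, is longer than C4-C9, 2.12 Å. Set beside those distances stand C4-C9 at 1.57 Å at the path's product end and C5-C3 at 1.56 Å at the path's end.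

One note for the next question: the bond orders are Wiberg values, by GFN2-xTB. What do the two new bonds carry at the transition state? The computed structure has a bond order of 0.36 for C4-C9 at the transition state beside a bond order of 0.29 for C5-C3. And what of the bonds in the carbon frames of the two partners? On the alkene of the substrate we find a bond order of 1.40 for C4-C5. Within the cyclopentadiene stand a bond order of 1.43 for C9-C1, a bond order of 1.41 for C1-C7 and a bond order of 1.46 for C7-C3.

For the energies, values are gas-phase electronic energy, measured from the reactant-side minimum; at the reactant end the molecules form a single complex.

The calculation shows a barrier of 21.1 kcal/mol. For the overall change we have a -20.5 kcal/mol reaction energy from the first minimum to the last, the products staying together as one complex. The start is one located arrangement of the partners, in one conformer, which need not be the lowest. A hydrogen bond that is not drawn joins a hydrogen on nitrogen of the diaryl thiourea to a carbonyl oxygen at all three points. A hydrogen bond that is not drawn joins another hydrogen on nitrogen of the diaryl thiourea to a carbonyl oxygen of the substrate at the start and at the transition state. The carbonyl group on the alkene lies under the diene (endo), and the other approach is not told here.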